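Bonds to make and break, read straight off the labels: `Br[C:3]#[N+:9][O-:1].Cc1cccc(/[CH:6]=[N:5]/C)c1>>Cc1cccc([C@@H:6]2[O:1][N:9]=[C:3](Br)[N:5]2C)c1`. The step drawn here, read from left to right, is a 1,3-dipolar cycloaddition of a nitrile oxide to an imine.

C3-N5 and O1-C6 are the two bonds to make. On the drawn structures nothing breaks outright: no atom leaves, and every atom of both molecules ends up in the product.

Now the partners, one at a time. The nitrile oxide `[O-:1][N+:9]#[C:3]Br` is a short chain with bromine on C3, a triple bond from C3 to N9, and O1 on N9. N9 carries the formal positive charge and O1 the formal negative one. C3 has just two neighbours, bromine and N9.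

The imine `C/[N:5]=[CH:6]/c1cccc(C)c1` has its double bond between C6 and N5. C6 bears a hydrogen and a benzene ring, and that ring has a methyl group meta to C6. N5 bears a methyl group of its own. Neither the ring, nor either methyl group, nor the bromine has a labelled atom.

The pairing of ends is fixed by the labels: C3 goes to N5, and O1 goes to C6. C3-N9 drops from a triple to a double bond. N5-C6 drops to a single bond.

New in the product `Cc1cccc([C@@H:6]2[O:1][N:9]=[C:3](Br)[N:5]2C)c1` is a ring of five atoms, running O1, N9, C3, N5, C6 and closed by the two new bonds. C3 now bears bromine, N5 and a double bond to N9. N5 has three single bonds, to C3, C6 and its methyl group. C6 is now a stereocentre, holding hydrogen, the aryl ring, O1 and N5, and it is drawn as one enantiomer. The formal charges on N9 and O1 are gone.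

Counted from the separated molecules: electronic energies, gas phase, geometries from B3LYP-D3(BJ)/def2-SVP throughout. +1.8 kcal/mol: by so much this step's barrier moves from B3LYP-D3(BJ)/def2-SVP, 3.6 kcal/mol, to B3LYP-D3(BJ)/def2-TZVP, 5.4 kcal/mol. Among the 57 steps of its class computed alike the median move is +3.1 kcal/mol; between +2.1 kcal/mol and +4.2 kcal/mol lie eight of ten: this step lies under the lower end of that span. The barrier at B3LYP-D3(BJ)/def2-SVP with the class's median added came within 1.1 kcal/mol of the barrier at B3LYP-D3(BJ)/def2-TZVP in eight of ten or more of these steps: allow for as much on a next step of the class. For this step the sum is 6.7 kcal/mol and the barrier at B3LYP-D3(BJ)/def2-TZVP 5.4 kcal/mol: 1.3 kcal/mol apart, outside the allowance; taken as it is, the barrier at B3LYP-D3(BJ)/def2-SVP misses that at B3LYP-D3(BJ)/def2-TZVP by 1.8 kcal/mol; this step is one of the 57 steps counted.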